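A: Take the reaction `CC(C)(C)[C:3]1=[C:1](C)[CH2:9][C:7](=[O:4])[CH2:8]1>>CC(C)(C)[C:3]([C:1](C)=[CH2:9])=[CH2:8].[C-:7]#[O+:4]` and start with the groups. C3 bears a tert-butyl group, C1 bears a methyl group, and these two carbons share the ring double bond.

B: What stands on the other side of those two carbons?

A: C8 is the methylene carbon next to C3, and C9 is the methylene carbon next to C1. Both are bonded to C7, the carbonyl carbon, which carries O4. Going round, C3, C1, C9, C7 and C8 make a five-membered ring.

B: Each methylene carbon links the alkene to the carbonyl carbon. Which atoms leave the ring in the reaction?

A: C7 and O4 leave, as carbon monoxide, `[C-:7]#[O+:4]`. C8-C7 breaks and C9-C7 breaks. No ring remains in the other product, `C=C(C)C(=C)C(C)(C)C`.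

B: Two bonds break, then. Does any new bond form between atoms that were apart?

A: None does as drawn. What remains is a change of bond order along the chain C8, C3, C1, C9. C8-C3 rises to a double bond, C1-C9 rises to a double bond, and C3-C1 drops to a single bond.

B: What happens at the hydrogens?

A: None changes its carbon. C8 and C9 each keep two hydrogens and end up as the two methylene ends of the diene.

B: And the oxygen?

A: O4 stays on C7, and C7-O4 rises to a triple bond as carbon monoxide is drawn.

B: How high is the saddle point that connects the ring to these two products?

A: Energies are electronic, at B3LYP-D3(BJ)/def2-SVP; the barrier is counted from the minimum at the reactant end of the path; each number in a solvent rests on single points at the gas-phase geometries and is set against the gas phase; 0.5 kcal/mol or less counts as about the same. The calculation gives the ring opening a barrier of 58.2 kcal/mol in the gas phase.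

B: The conductor-like model raises the barrier by 2.4 kcal/mol in acetonitrile and raises it by 1.3 kcal/mol in toluene.

A: SMD raises the barrier by 4.2 kcal/mol in acetonitrile and raises it by 3.4 kcal/mol in toluene.

B: For toluene SMD leaves the barrier 2.1 kcal/mol above the conductor-like model's, the larger of the two gaps between the models. C3 and C1 keep their tert-butyl and methyl groups in the product.

A: The charges are IAO charges. The labelled atoms are the ring carbons C3, C1, C9, C7 and C8 and the carbonyl oxygen O4 as drawn: C8-C7 and C9-C7 break, C8-C3 and C1-C9 rise to double bonds, C3-C1 drops to a single bond, and C7-O4 rises to a triple bond.

B: The labelled atoms bear 0.42 e less charge, whatever its sign, at the transition state than at the reactant end of the path. Take 100 steps computed alike whose labelled atoms bear over 0.10 e less charge, signs aside, at the transition state: acetonitrile in the conductor-like model lowers the barrier in 31 of them, leaves it about the same in 37 and raises it in 32; this step is among the 32 with the higher barrier; in SMD acetonitrile raises this step's barrier.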